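In the alkene `C/[CH:5]=[CH:4]/Br`, C5 bears a methyl group and C4 bears a bromine. In the peracid `Fc1cc(F)cc([C:9](=[O:2])[O:3][OH:1])c1`, O1 carries H1 and is bound to O3, and O3 is bound to C9, which also holds the carbonyl oxygen O2 and a ring with two fluorine atoms. The step as drawn is `C/[CH:5]=[CH:4]/Br.Fc1cc(F)cc([C:9](=[O:2])[O:3][OH:1])c1>>C[C@H:5]1[C@H:4](Br)[O:1]1.Fc1cc(F)cc([C:9]([OH:2])=[O:3])c1`. The step drawn here, read from left to right, is an epoxidation of an alkene by a peracid (the Prilezhaev reaction). Three bonds form: C5-O1, C4-O1 and H1-O2. Two bonds break: O1-H1 and O1-O3. C5-C4 drops to a single bond, C9-O2 drops to a single bond, and O3-C9 rises to a double bond.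

The forecaster reasoned that the methyl group would help the attack of the alkene on the electrophilic oxygen. It reasoned that the bromine would make the double bond less nucleophilic and that the two effects would roughly offset. The forecaster thought the two fluorine atoms would make the peracid more electrophilic and lower the barrier somewhat. The forecaster assumed no solvent stabilisation of a polarized transition state. For the overall energy, the forecaster argued that a weak oxygen-oxygen bond would be traded for two strong carbon-oxygen bonds. It expected the loss of the carbon-carbon pi bond and the bromine on the new ring to give part of that back. The forecaster concluded that the step would stay downhill.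

The setting, unless another is named: electronic energy, ωB97M-V/def2-TZVP//B3LYP-D3(BJ)/def2-SVP, the gas phase, with a barrier measured from the separated molecules. The calculation finds a 24.1 kcal/mol barrier at ωB97M-V/def2-TZVP//B3LYP-D3(BJ)/def2-SVP in the gas phase, in electronic energy, above the separated molecules. The blind forecast of 16.0 kcal/mol for the barrier in electronic energy above the separated molecules at ωB97M-V/def2-TZVP//B3LYP-D3(BJ)/def2-SVP in the gas phase lies 8.1 kcal/mol under the calculated value.

The same saddle point can be quoted at other levels. One set of structures, the saddle point and the minima on both sides as optimised at B3LYP-D3(BJ)/def2-SVP, gives a barrier in electronic energy above the separated molecules in the gas phase of 12.8 kcal/mol at B3LYP-D3(BJ)/def2-SVP, 15.9 kcal/mol at B3LYP/6-31G(d), 22.9 kcal/mol at ωB97X-D/def2-SVP and 24.1 kcal/mol at ωB97M-V/def2-TZVP. Each alternative can also be read as a shift from the level of the geometry. With B3LYP-D3(BJ)/def2-SVP as the reference, B3LYP/6-31G(d)//B3LYP-D3(BJ)/def2-SVP gives a barrier, counted from the separated molecules, that is 3.1 kcal/mol higher, in electronic energy in the gas phase. Next, with B3LYP-D3(BJ)/def2-SVP as the reference, ωB97X-D/def2-SVP//B3LYP-D3(BJ)/def2-SVP gives a barrier, counted from the separated molecules, that is 10.1 kcal/mol higher, in electronic energy in the gas phase.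

Two continuum models of each of two solvents come last. Going from the gas phase to a conductor-like polarizable continuum model of acetonitrile at B3LYP-D3(BJ)/def2-SVP, in electronic energy, lowers the barrier, counted from the separated molecules, by 1.8 kcal/mol. Going from the gas phase to the SMD (solvation model based on density) continuum model of acetonitrile at B3LYP-D3(BJ)/def2-SVP, in electronic energy, lowers the barrier, counted from the separated molecules, by 1.1 kcal/mol. The other solvent comes next. Going from the gas phase to a conductor-like polarizable continuum model of toluene at B3LYP-D3(BJ)/def2-SVP, in electronic energy, moves the barrier, counted from the separated molecules, by 0.9 kcal/mol: the two values count as about the same. Going from the gas phase to the SMD (solvation model based on density) continuum model of toluene at B3LYP-D3(BJ)/def2-SVP, in electronic energy, moves the barrier, counted from the separated molecules, by 0.1 kcal/mol: the two values count as about the same.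

What remains is where the step leads. The step has a -52.6 kcal/mol reaction energy at ωB97M-V/def2-TZVP//B3LYP-D3(BJ)/def2-SVP in the gas phase, in electronic energy, between the separate, relaxed molecules of the two sides. The blind forecast of -45.0 kcal/mol for the reaction energy in electronic energy between the separate, relaxed molecules of the two sides at ωB97M-V/def2-TZVP//B3LYP-D3(BJ)/def2-SVP in the gas phase lies 7.6 kcal/mol over the calculated value. The path has a -56.5 kcal/mol reaction energy at ωB97M-V/def2-TZVP//B3LYP-D3(BJ)/def2-SVP in the gas phase, in electronic energy, between the minima at the two ends of the path. The path also has a -56.4 kcal/mol reaction energy at B3LYP-D3(BJ)/def2-SVP in the gas phase, in electronic energy, between the minima at the two ends of the path.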